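`C[CH:9]=[CH2:6].O=[CH:3][NH:7]O`

Look at the ring in which the bonds change: at the saddle point the reacting atoms C9, C6, N7 and C3 form a ring of four. Where do these atoms come from? C9 and C6 are the two alkene carbons of `C[CH:9]=[CH2:6]`; C3 is the formyl carbon and N7 the nitrogen next to it in `O=[CH:3][NH:7]O`, and N7 also carries a hydroxyl group. Now read the product, `C[C@@H:9]([CH:3]=O)[CH2:6][NH:7]O`. The formyl group stands on C9 and the nitrogen stands on C6. So C9-C3 forms, C6-N7 forms, and N7-C3 breaks. C9-C6 drops to a single bond. You see that the alkene has been slipped in between the formyl carbon and its nitrogen.

All structures along this step, the saddle point and the minima on both sides, were optimised at B3LYP-D3(BJ)/def2-SVP; the other two levels are single points on those structures. How high is the climb to this ring of four, and how does the number move when you change the level?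

You need a convention before any energy: barriers are counted from the separated molecules; unless something else is named they are given in electronic energy, in the gas phase, at B3LYP-D3(BJ)/def2-SVP.

Take the shifts before the barriers. The calculation gives that going from B3LYP-D3(BJ)/def2-SVP to M06-2X/def2-TZVP//B3LYP-D3(BJ)/def2-SVP, in electronic energy in the gas phase, raises the barrier, counted from the separated molecules, by 4.0 kcal/mol. What about the third level? Here the calculation gives that going from B3LYP-D3(BJ)/def2-SVP to ωB97M-V/def2-TZVP//B3LYP-D3(BJ)/def2-SVP, in electronic energy in the gas phase, raises the barrier, counted from the separated molecules, by 3.6 kcal/mol.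

Now you can set the barriers themselves side by side, in the same order of levels. According to the calculation, keeping the structures of the saddle point and of the minima on both sides as B3LYP-D3(BJ)/def2-SVP gave them, the barrier in electronic energy above the separated molecules in the gas phase is 45.2 kcal/mol at B3LYP-D3(BJ)/def2-SVP, 49.2 kcal/mol at M06-2X/def2-TZVP and 48.7 kcal/mol at ωB97M-V/def2-TZVP.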